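`[CH3:6][OH:4].FC(F)[C:8](C(F)(F)F)=[O:2]>>[CH2:6]=[O:4].FC(F)[C@@H:8](C(F)(F)F)[OH:2]`

`[CH3:6][OH:4].FC(F)(F)[C:8](C1OCCO1)=[O:2]>>[CH2:6]=[O:4].FC(F)(F)[C@H:8](C1OCCO1)[OH:2]`

One class holds both reactions shown: taken from left to right as drawn, either one is an uncatalysed transfer of two hydrogens from an alcohol to a carbonyl group.

The single change between the two structures is the group on C8: a difluoromethyl group in the difluoromethyl member; in the 1,3-dioxolan-2-yl member, a five-membered ring with two oxygen atoms, joined through the carbon that lies between them. In each member the left-hand side holds methanol and a ketone, with O2 on the carbonyl carbon C8 and a trifluoromethyl group as the second substituent there. The right-hand side holds formaldehyde and a secondary alcohol. In both members the right-hand side has two bonds that the left-hand side lacks, H6-C8 and H4-O2, and two bonds are gone, H6-C6 and O4-H4. C6-O4 rises to a double bond, and C8-O2 drops to a single bond. The changed group stands on the carbonyl carbon C8 on the left-hand side and on the alcohol carbon C8 on the right-hand side. On each side it is therefore bonded directly to an atom whose bonds change, and none of the changing bonds lies within the group.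

Both reaction energies are defined alike: the difference between the separate, relaxed molecules of the two sides, with the left-hand side subtracted; reactants and products keep the structures optimised at B3LYP-D3(BJ)/def2-SVP, at whichever level their energy is computed; the four reaction energies are electronic energies, computed for the gas phase; which member has the lower, that is the more negative, reaction energy is said only for differences above 1.0 kcal/mol.

The difluoromethyl member's reaction energy at B3LYP-D3(BJ)/def2-SVP amounts to -7.7 kcal/mol, the 1,3-dioxolan-2-yl member's to -7.0 kcal/mol: too close to call, the difference being 0.7 kcal/mol.

At B3LYP-D3(BJ)/def2-TZVP the reaction energy of the difluoromethyl member is -6.1 kcal/mol and that of the 1,3-dioxolan-2-yl member -4.8 kcal/mol: a difference of 1.3 kcal/mol, and the difluoromethyl member lies lower.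

The 1,3-dioxolan-2-yl member's reaction energy less the difluoromethyl member's equals the energy of an exchange on paper, in which the 1,3-dioxolan-2-yl member's reaction runs forwards and the difluoromethyl member's backwards.

As the level changes, the difluoromethyl member's reaction energy shifts by +1.6 kcal/mol, the 1,3-dioxolan-2-yl member's by +2.2 kcal/mol; that takes the difference from +0.7 kcal/mol to +1.3 kcal/mol: a change of 0.6 kcal/mol.

The count for this class covers 249 pairs built from 225 reactions: this change of level shifts a reaction energy by 1.0 kcal/mol and the difference within a pair by 0.4 kcal/mol, median sizes; in eight pairs out of ten the difference changes by at most 0.8 kcal/mol; ranking is possible at B3LYP-D3(BJ)/def2-SVP for 157 pairs: at B3LYP-D3(BJ)/def2-TZVP the ranking comes out the same in 146, opposite in none, too close to call in 11; this pair is one of the pairs counted for the class.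

Given a further pair from this class, carry the difference at B3LYP-D3(BJ)/def2-SVP over unchanged; eight times out of ten the difference at B3LYP-D3(BJ)/def2-TZVP lies within 0.8 kcal/mol of that; of the 157 ranked pairs the ranking survives in 146; one reaction energy alone shifts by 1.0 kcal/mol in the median, at least double the 0.4 kcal/mol of a difference; agreement between the two settings is counted; the accuracy of either level is a separate matter.

This pair's own difference changes by 0.6 kcal/mol between the two settings, within the rule's 0.8 kcal/mol; and a ranking is possible at B3LYP-D3(BJ)/def2-TZVP (the difluoromethyl member lower) but not at B3LYP-D3(BJ)/def2-SVP.

How often such an estimate holds was counted on some computed cases of the class; for further cases it may hold less often.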